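First thoughts here start with the bridge in the drawn step: `CC[C@@]1(C=O)C[C@@H:7]2[C:1](=O)[O:2][C@H:9]1[CH:5]=[CH:8]2>>O=[C:1]=[O:2].CC[C@@]1(C=O)C[CH:7]=[CH:8][CH:5]=[CH:9]1`. The forecaster thought of that bridge as a lactone that would leave the six-membered ring as carbon dioxide. As drawn, from left to right, this step is a retro-Diels-Alder loss of carbon dioxide from the bicyclic adduct of a 2-pyrone and an alkene.

In the reactant, the six-membered ring runs through C7, C8, C5 and C9, then through a quaternary carbon bearing the ethyl and formyl groups, and then through a methylene carbon back to C7. The bridge spans C7 and C9: C1 is bonded to C7, O2 is bonded to C9, and C1 carries a carbonyl oxygen as well as O2. C5 and C8 are the two alkene carbons of the ring. Two bonds break, C7-C1 and C9-O2, and C1 departs with both of its oxygens as carbon dioxide. In the ring, C7-C8 and C5-C9 each rise to a double bond, and C8-C5 drops to a single bond, which leaves a conjugated diene. The ethyl and formyl groups stay on their carbon on both sides of the arrow.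

The forecaster reasoned that C7-C1 would be the stronger and stiffer bond and should stretch the more at the transition state. It expected the already polarized C9-O2 to lag slightly. It reasoned that lone pairs on the lactone oxygen would help form the second carbonyl of carbon dioxide. The forecaster inferred that this bond would break the more smoothly. The forecaster expected the lactone to need a good deal of stretching before the cyclic six-electron transition state could gain its stabilization. The forecaster expected the height of the barrier to come from that stretching. The forecaster pictured both bonds as elongated and partly broken at the saddle point. It also pictured the new diene as only partly conjugated. The forecaster concluded that the transition state would be central.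

The calculation locates a saddle point with a single imaginary frequency of 497i cm-1. What do the two breaking bonds look like at that point? The carbon-carbon bond of the bridge goes from C7-C1 at 1.53 Å at the reactant end of the path to C7-C1 at 1.77 Å at the transition state. The forecast of 2.20 Å for C7-C1 is 0.43 Å longer than the calculated value. Its carbon-oxygen counterpart goes from C9-O2 at 1.45 Å at the reactant end of the path to C9-O2 at 2.19 Å at the transition state. The forecast of 2.00 Å for C9-O2 is 0.19 Å shorter than the calculated value. The motion at the saddle point involves both: C7-C1 makes up 64% of the stretching of the two breaking bonds in the imaginary mode, and C9-O2 makes up 36% of the stretching of the two breaking bonds in the imaginary mode.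

How far has each bond come? Bond orders are Wiberg bond orders in the IAO basis and charges are IAO charges, at B3LYP-D3(BJ)/def2-SVP. The optimised structure has C7-C1 with a bond order of 0.61 at the transition state and C9-O2 with a bond order of 0.27. C7-C1 has covered 35% of the way to its product bond order, and C9-O2 has covered 70% of the way to its product bond order. The forecast that C9-O2 would lag, with C7-C1 the more stretched bond, does not hold. The two breaking bonds have made 53% of their change in bond order on average. The blind forecast that the transition state would be central holds: the saddle point is central. As to the course of the path, the path runs in one stage, and along the path C7-C1 lags behind C9-O2. Inside the ring, the saddle point shows C7-C8 with a bond order of 1.26 at the transition state, C5-C9 with a bond order of 1.43 and C8-C5 with a bond order of 1.45.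

Energies come next, and unless the sentence names something else, read every energy as free energy (low modes after Grimme, 1 M) at ωB97M-V/def2-TZVP on geometries from B3LYP-D3(BJ)/def2-SVP in the gas phase and every barrier as measured from the reactant at its lowest located minimum. The step as a whole comes to a reaction energy of -15.7 kcal/mol between the separate, relaxed molecules of the two sides, in free energy (low modes after Grimme, 1 M) at ωB97M-V/def2-TZVP//B3LYP-D3(BJ)/def2-SVP in the gas phase. The climb to the saddle point remains. On the geometries optimised at B3LYP-D3(BJ)/def2-SVP, the saddle point's and those of the minima on both sides, the barrier in free energy (low modes after Grimme, 1 M) above the reactant at its lowest located minimum in the gas phase comes to 29.1 kcal/mol at B3LYP-D3(BJ)/def2-SVP, 28.8 kcal/mol at B3LYP/6-31G(d), 28.1 kcal/mol at B3LYP-D3(BJ)/6-31G(d), 36.7 kcal/mol at M06-2X/def2-TZVP and 36.2 kcal/mol at ωB97M-V/def2-TZVP. The blind forecast of 32.0 kcal/mol for the barrier in free energy (low modes after Grimme, 1 M) above the reactant at its lowest located minimum at ωB97M-V/def2-TZVP//B3LYP-D3(BJ)/def2-SVP in the gas phase lies 4.2 kcal/mol under the calculated value.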